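Start with what you are given: `[H]/[N:1]=[CH:9]\O` and `C(N[CH:13]=[O:3])[CH3:11]` are the starting structures of the first reaction, and `C#C[C:6]#[N:8]` and `C[O:5][CH2:2]C` are those of the second reaction.

Read the first reaction's structures one at a time. The one on the left is built around one carbon, C9. C9 carries a hydroxyl group and a hydrogen, and a double bond joins it to N1, which carries a hydrogen of its own. The partner is an amide with an ethyl group on its nitrogen. C13 is the formyl carbon: it holds one hydrogen and is double-bonded to O3. At the end of the ethyl group stands the methyl carbon C11, and H11 is one of its hydrogens.

Now the second reaction's structures. One is a chain of four heavy atoms with a triple bond at each end. C6 and N8 make up the cyano group, and the other end of the chain is a terminal alkyne. The partner is an ether. O5 carries a methyl group on one side and an ethyl group on the other, and C2 is the methylene carbon of that ethyl group, the carbon bonded to O5.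

What do you have at the end of the first reaction? You have `O[CH:9]1[NH:1][CH:13]([OH:3])NC[CH2:11]1`. Count the changes that get you there: three new bonds appear and one is lost. C9-C11 forms, O3-H11 forms and C13-N1 forms. C11-H11 breaks. C13-O3 drops to a single bond, and C9-N1 drops to a single bond. Now watch H11: it leaves C11 and ends up on O3. O3 is now the oxygen of a hydroxyl group on C13, and C9 keeps the hydroxyl group it started with. The old methyl carbon C11 has become a methylene carbon in a ring.

You can walk round that ring in the product. It has six members: C9, N1, C13, the amide nitrogen, the methylene carbon of the old ethyl group, and C11. C13 now stands between the two ring nitrogens. At the transition state the reacting atoms form a ring of six atoms as well, but it is a different ring: it is made of C9, N1, C13, O3, H11 and C11. Keep the two apart in your head.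

And the second reaction? It ends in `C#C/[C:6](=[N:8]/[CH2:2]C)[O:5]C`. Here two new bonds appear and one is lost. C2-N8 forms and O5-C6 forms. C2-O5 breaks. C6-N8 drops to a double bond. Read the result off the drawing: the ethyl group has moved from O5 to N8, and the methyl group stays on O5. C6 now carries the alkyne, the methoxy group and the double bond to N8. The terminal alkyne stands in the product just as it stood in the starting chain. At the transition state the reacting atoms form a ring of four atoms, namely C2, O5, C6 and N8. The product itself holds no ring.

Set the two drawings side by side: in the first reaction a hydrogen is among the atoms whose bonds form or break, in the second reaction none is; both start from two molecules and end as one; the two are paired because their electronic barriers lie within 5.0 kcal/mol, their heavy atoms within three, they share no molecule and are not of one class.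

Go back to the drawings, and you see that they part in much else. The first reaction closes a ring, and the second reaction ends in an open chain. The first reaction gives up one bond from a carbon-nitrogen double bond and one from a carbon-oxygen double bond. The second reaction gives up one bond from a carbon-nitrogen triple bond and cuts a carbon-oxygen single bond of the ether. In both drawings a nitrogen ends with a new bond to a carbon, and an oxygen ends with a new partner.

Each barrier is counted from the separated molecules; all stand at ωB97M-V/def2-TZVP on geometries from B3LYP-D3(BJ)/def2-SVP in the gas phase. Zero-point and thermal terms come from a frequency calculation at B3LYP-D3(BJ)/def2-SVP, at 298.15 K.

From electronic energy to free energy, the first reaction's barrier in kcal/mol reads 74.2 (electronic energy), 74.3 (zero-point energy added), 72.7 (enthalpy), 88.7 (free energy, harmonic, 1 atm), 86.2 (free energy, low modes after Grimme, 1 M).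

The barrier of the second reaction, kind by kind, in kcal/mol: 75.0 (electronic energy), 74.1 (with zero-point energy), 73.8 (enthalpy), 84.1 (free energy, harmonic, 1 atm), 82.7 (free energy, low modes after Grimme, 1 M).

Moving the standard state from 1 atm to 1 M lowers both free-energy barriers by 1.9 kcal/mol at 298.15 K (RT ln 24.46): in each reaction two molecules become one saddle point. What is left of the last step once the standard state is set aside, about -0.6 in the first reaction and about +0.4 kcal/mol in the second, is the low modes' treatment after Grimme.

In electronic energy the two barriers lie within 1.0 kcal/mol of each other; in free energy (low modes after Grimme, 1 M) the first reaction's is the higher by 3.5 kcal/mol. Step by step, the first reaction's barrier less the second's changes by +1.0 with zero-point energy, by -1.3 on the way to enthalpy, by +5.7 on the way to free energy and by -1.1 kcal/mol in the last step: together +4.3 kcal/mol, from -0.8 kcal/mol in electronic energy to +3.5 kcal/mol in free energy (low modes after Grimme, 1 M); a plus raises the first reaction's barrier against the second's. Of the four steps the step to free energy moves the gap most; among pairs of this kind (a hydrogen at the changing bonds in one reaction alone; both from two molecules to one) chosen as this one is, computed alike, in which one step leads at all, it is that step in 42 of every 100; the step to free energy and the step to enthalpy pull against each other. Going from enthalpy to free energy (harmonic, 1 atm) moves the first reaction's barrier by +16.0 and the second reaction's by +10.3 kcal/mol: the first reaction's step is the higher by 5.7 kcal/mol. The first reaction's step from enthalpy to free energy (harmonic, 1 atm), +16.0 kcal/mol, by its parts: +10.7 from translation, +5.6 from rotation, -0.3 kcal/mol from vibrations. The second reaction: translation +10.7, rotation +3.5, vibrations -3.9 kcal/mol: together the step of +10.3 kcal/mol from enthalpy to free energy (harmonic, 1 atm). The gap between the two steps comes from the vibrations, 3.6 kcal/mol, and, the same way, from the motion of whole molecules (translation and rotation), 2.1 kcal/mol; the larger of the two differences comes from the vibrations in 17 of 100 pairs of this kind in which this step leads. In this pair the two zero-point steps stand the other way round; in 67 of 100 pairs of this kind the zero-point step is the lower where a hydrogen is among the atoms whose bonds form or break; this share is counted over all pairs of the kind, and asks only which zero-point step is the lower.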